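Bonds to sort out in `O=C[c:7]1nc[cH:2][n:5][n:9]1.CC(C)(C=O)[C:8]#[CH:4]>>CC(C)(C=O)[c:8]1[c:7](C=O)nc[cH:2][cH:4]1.[N:5]#[N:9]`: C7-C8, C2-C4, C7-N9 and N5-C2. As drawn, from left to right, this step is a Diels-Alder reaction of a triazine or pyridazine with an alkyne in which dinitrogen leaves in the same kinetic step. From the saddle point the path followed at this level leads down to the aromatic ring and dinitrogen and passes the bicyclic adduct's geometry without stopping at a minimum.

Start with the triazine `O=C[c:7]1nc[cH:2][n:5][n:9]1`: a six-membered ring of three nitrogens and three carbons. N5 and N9 are neighbours in it. C7 stands between N9 and the unlabelled ring nitrogen and carries a formyl group. C2 carries a hydrogen and is bonded to N5 and to the unlabelled ring carbon. C7 and C2 stand opposite each other in the ring, and these are the two carbons that take up the alkyne. The alkyne `[CH:4]#[C:8]C(C)(C)C=O` is terminal: C4 carries a hydrogen, and C8 carries a quaternary carbon with two methyl groups and a formyl group on it. As drawn, C8 pairs with C7 and C4 pairs with C2, and C7-C8 and C2-C4 are the new bonds. C7-N9 and N5-C2 break, which cuts N5 and N9 out of the ring, and they leave bonded to each other as dinitrogen, `N#N`. New in `CC(C)(C=O)[c:8]1[cH:4][cH:2]cn[c:7]1C=O` is a pyridine ring, six-membered with one nitrogen, in which the alkyne carbons C8 and C4 are neighbours. C7 bears its formyl group, C8 bears the quaternary carbon, and C2 and C4 each bear a hydrogen.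

In this class two molecules meet at the saddle point; level, geometries and harmonic frequencies: B3LYP-D3(BJ)/def2-SVP, gas phase; both barriers count from the separated molecules. Vibrations keep half a quantum each even at absolute zero: the zero-point energy; its change on the way to the saddle point goes into the barrier. The electronic barrier of this step, 18.3 kcal/mol, becomes 19.1 kcal/mol with zero-point energy: the correction amounts to +0.8 kcal/mol. A median correction of +0.8 kcal/mol comes from 296 counted steps of the class; the range +0.5 kcal/mol to +1.1 kcal/mol covers four of five; the step told here lies inside that range. For a further step of the class: its electronic barrier plus 0.8 kcal/mol, margin 0.3 kcal/mol: enough in at least four of five counted steps. Here: 19.1 kcal/mol by the sum, 19.1 kcal/mol by the calculation: 0.0 kcal/mol apart, inside the margin.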